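What does this step do to its atoms, and what margin do I keep on the barrier of a further step of its kind?

Look at what sits on the reacting atoms in `O=[C:2]=[C:3](Cl)Cl.Cl[C:5]#[CH:7]>>O=[C:2]1[C:3](Cl)(Cl)[CH:7]=[C:5]1Cl`. In the ketene, C3 bears two chlorines and is double-bonded to C2, and C2 carries the oxygen by a second double bond. In the alkyne, C5 bears a chlorine and C7 a hydrogen, with a triple bond between them. The step drawn here, read from left to right, is a [2+2] cycloaddition of a ketene with an alkyne to a cyclobutenone. Two bonds form: C3-C7, between the dichlorinated carbon and the hydrogen-bearing alkyne carbon, and C2-C5, between the ketene carbon that holds the oxygen and the chlorine-bearing alkyne carbon. C3-C2 drops to a single bond, and C5-C7 drops to a double bond. The product `O=[C:2]1[C:5](Cl)=[CH:7][C:3]1(Cl)Cl` has a new four-membered carbon ring, in which C2 is a ring carbonyl carbon, C3 a saturated carbon, and C5 and C7 the two ends of the ring's double bond.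

Measured from the separated molecules, the two barriers share one level, B3LYP-D3(BJ)/def2-SVP, which also gave geometries and harmonic frequencies; each gas counts as ideal, 1 atm, 298.15 K; in this class two molecules meet at the saddle point. The Gibbs free energy of activation is the electronic barrier plus the changes in zero-point energy and thermal enthalpy, plus the entropy term, which is minus the temperature times the change in entropy. +10.1 kcal/mol: that is the correction of this step, whose barrier is 16.8 kcal/mol in electronic energy and 26.9 kcal/mol in free energy. At the saddle point the two partners travel and tumble as one body; the free motion that is lost shows in the entropy term, +10.7 kcal/mol by itself. Over 73 counted steps of the class: a median correction of +12.0 kcal/mol, +10.2 kcal/mol to +13.5 kcal/mol for four in five; this step's correction lies under that range. With only the electronic barrier of a further step in hand: add 12.0 kcal/mol, keep 1.8 kcal/mol as margin; at least four of five counted steps lay inside. The rule's answer for this step is 28.8 kcal/mol, the calculated barrier 26.9 kcal/mol; they part by 1.9 kcal/mol: outside the margin.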